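Student: When someone quotes "the barrier" of this step, which number is that?

Tutor: Let us look at the structures before we touch any number. Here is the reaction as drawn: `N#C[c:5]1[cH:2][cH:9]o[cH:6]1.CO/[CH:8]=[CH:4]/C#N>>CO[C@H:8]1[C@@H:9]2O[C@@H:6]([C:5](C#N)=[CH:2]2)[C@@H:4]1C#N`. The five-membered ring of `N#C[c:5]1[cH:2][cH:9]o[cH:6]1` holds one oxygen, and C9 and C6 are the two ring carbons bonded to it. C9 carries only a hydrogen, and so does C6, while C5, the neighbour of C6, carries a cyano group. In `CO/[CH:8]=[CH:4]/C#N`, the two carbons of the double bond are C8, which carries a methoxy group, and C4, which carries a cyano group.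

As drawn, from left to right, this step is a Diels-Alder reaction.

The bonds C9-C8 and C6-C4 form. C8-C4 drops to a single bond, C9-C2 and C5-C6 each drop to a single bond, and C2-C5 rises to a double bond. In the product the ring oxygen bridges C9 and C6. The transition state on this path is exo, and its reacting atoms form a ring of six atoms.

So what needs answering? How high is the saddle point, counted from which zero? How much does that height depend on the method used for the energy? And where does the step end?

We need a convention for the energies: unless something else is named, an energy here is an electronic energy at ωB97M-V/def2-TZVP on geometries from B3LYP-D3(BJ)/def2-SVP in the gas phase and a barrier is counted from the separated molecules. This step has a 27.0 kcal/mol barrier in electronic energy above the separated molecules at ωB97M-V/def2-TZVP//B3LYP-D3(BJ)/def2-SVP in the gas phase. That is one correct answer to your question, and the same saddle point has others.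

What becomes of the height when the method for the energy is swapped? One set of structures, the saddle point and the minima on both sides as optimised at B3LYP-D3(BJ)/def2-SVP, gives a barrier in electronic energy above the separated molecules in the gas phase of 24.2 kcal/mol at B3LYP-D3(BJ)/def2-SVP, 23.3 kcal/mol at B3LYP-D3(BJ)/6-31G(d), 25.3 kcal/mol at M06-2X/6-311+G(d,p), 20.4 kcal/mol at PBE0-D3(BJ)/def2-SVP and 27.0 kcal/mol at ωB97M-V/def2-TZVP.

Now look at the shifts one at a time. From B3LYP-D3(BJ)/def2-SVP to B3LYP-D3(BJ)/6-31G(d)//B3LYP-D3(BJ)/def2-SVP the barrier, counted from the separated molecules, moves by 0.9 kcal/mol: the two values count as about the same; both barriers are in electronic energy in the gas phase. Turning to the second comparison, from B3LYP-D3(BJ)/def2-SVP to M06-2X/6-311+G(d,p)//B3LYP-D3(BJ)/def2-SVP the barrier, counted from the separated molecules, rises by 1.1 kcal/mol; both barriers are in electronic energy in the gas phase. In the third comparison, from B3LYP-D3(BJ)/def2-SVP to PBE0-D3(BJ)/def2-SVP//B3LYP-D3(BJ)/def2-SVP the barrier, counted from the separated molecules, falls by 3.8 kcal/mol; both barriers are in electronic energy in the gas phase.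

That leaves the far end of the path. The path has a reaction energy of 4.1 kcal/mol in electronic energy between the minima at the two ends of the path at B3LYP-D3(BJ)/def2-SVP in the gas phase. The step has a reaction energy of -2.8 kcal/mol in electronic energy between the minima at the two ends of the path at ωB97M-V/def2-TZVP//B3LYP-D3(BJ)/def2-SVP in the gas phase.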